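Let us begin with what is on the board: `O=C(C(F)(F)F)[C:7]#[N+:9][S-:4].C1CC1[C:6](C1CC1)=[O:5]>>O=C(C(F)(F)F)[C:7]1=[N:9][S:4][C:6](C2CC2)(C2CC2)[O:5]1`. Partner A is `O=C([C:7]#[N+:9][S-:4])C(F)(F)F`, which bears S4, C7 and N9, and partner B is `[O:5]=[C:6](C1CC1)C1CC1`, which bears O5 and C6. On partner A, C7 carries a carbonyl group that bears a trifluoromethyl group. N9 links C7 to S4, with the formal positive charge on N9 and the formal negative charge on S4. On partner B, C6 carries two cyclopropyl rings and is doubly bonded to O5.

The step drawn here, read from left to right, is a 1,3-dipolar cycloaddition of a nitrile sulfide to a carbonyl group.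

Two bonds form, C7-O5 and S4-C6. C7-N9 is drawn triple on the left and double on the right, and O5-C6 drops to a single bond. The product is `O=C(C1=NSC(C2CC2)(C2CC2)O1)C(F)(F)F`, which holds a five-membered ring. That leaves us several open questions. How long are the new bonds at the saddle point? How far has each one come? Which partner gives electrons? How high is the climb, and where does the step end?

Take the geometry now. The saddle point has a single imaginary frequency of 378i cm-1, and its structure shows 1.83 Å for C7-O5 and 2.86 Å for S4-C6 at the transition state. For comparison, the end of the path has C7-O5 at 1.36 Å at the product end of the path and S4-C6 at 1.91 Å.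

Now for the progress of each bond. By bond order is meant the Wiberg bond order in the IAO basis, by charge the IAO charge, at B3LYP-D3(BJ)/def2-SVP. The saddle point carries a bond order of 0.39 for C7-O5 at the transition state and a bond order of 0.21 for S4-C6. Beside them stand a bond order of 2.04 for C7-N9 and a bond order of 1.45 for O5-C6. As a share of the whole change, C7-O5 stands at 38% of its change in bond order, and S4-C6 stands at 23% of its change in bond order. At the transition state, S4-C6 is less advanced than C7-O5. What does the motion across the saddle look like? Of the stretching of the two forming bonds in the imaginary mode, C7-O5 makes up 82%. Where does this point lie on the path? This is an early transition state, and along the path the bonds change in one stage.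

Next we follow the electrons. Partner B has given up 0.10 e of charge at the transition state, and partner A has taken up 0.10 e of charge at the transition state. The frontier orbitals speak to the same question: the gap from the HOMO of partner B to the LUMO of partner A at B3LYP-D3(BJ)/def2-SVP, 3.1 eV, is smaller than the gap from the HOMO of partner A to the LUMO of partner B at B3LYP-D3(BJ)/def2-SVP, 6.6 eV.

That brings us to the energies. The level is M06-2X/def2-TZVP//B3LYP-D3(BJ)/def2-SVP in the gas phase, the energies are given in electronic energy and a barrier is counted from the separated molecules, unless something else is named. How high is the climb? In the calculation, the barrier in electronic energy above the separated molecules in the gas phase, always with the saddle point and the minima on both sides as optimised at B3LYP-D3(BJ)/def2-SVP, comes to 3.1 kcal/mol at B3LYP-D3(BJ)/def2-SVP, 2.8 kcal/mol at B3LYP-D3(BJ)/6-31G(d), 7.2 kcal/mol at PBE0-D3(BJ)/def2-TZVP, 7.2 kcal/mol at ωB97M-V/def2-TZVP and 9.7 kcal/mol at M06-2X/def2-TZVP. The step ends with a -32.7 kcal/mol reaction energy at M06-2X/def2-TZVP//B3LYP-D3(BJ)/def2-SVP in the gas phase, in electronic energy, between the separate, relaxed molecules of the two sides.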